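The bonds are the same on both sides of this step: the ring, the sulfonyl arm and the anilide keep every atom they hold. I look at the molecule.

`CO[CH2:7][C:8]([N:6]1[CH2:5]c2cc(S(CC3CC3)(=O)=O)ccc2[C@@H:9]1[C:4]([NH:3]c1ccc(C(C(F)(F)F)(O)C(F)(F)F)cc1)=[O:2])=[O:1]`

My eye goes to C8-N6, which joins the methoxyacetyl carbonyl to the ring nitrogen. What happens here is a turn around the carbon-nitrogen bond in a tertiary amide. N6 sits in a saturated ring fused to a benzene ring, between the methylene C5 and C9, which carries the anilide carbonyl C4. A neural network potential named OrbMol v2 yielded energies and geometries. I take the forecast before the numbers.

The forecaster saw the kind of step, the drawing and a short note on the start, and no number. It reasoned that turning about C8-N6 had to break the overlap between the nitrogen lone pair and the carbonyl, and that this proline-like ring nitrogen donated well but not exceptionally. Ring strain and the withdrawing sulfonyl on the arene seemed likely to lower the barrier a little, while the methoxy group on C7 tightened the amide and the bare gas phase offered nothing to stabilise the polar ground state. At the start it placed O1 facing the open methylene C5, which left the C7 arm beside the crowded C9 and its carboxamide, with perhaps a weak contact from H3 to the methoxy oxygen. At the end O1 faced C9, the C7 arm rested beside plain C5, and H3 could hydrogen bond to O1 in a turn-like contact, especially valuable in the gas phase, and it judged the end lower than the start on those grounds. At the saddle it pictured the nitrogen pyramidalising and resonance lost, with C8-N6 stretching toward a single bond between an acyl carbon and an amine nitrogen.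

Now I read the calculation. Barriers count from the first minimum, in gas-phase electronic energy, unless noted. I find a climb of 17.5 kcal/mol in electronic energy to the saddle point, and beside it a free energy barrier of 17.6 kcal/mol at 298 K and one atmosphere (low modes treated after Grimme). The path was traced from one starting conformer. The guess for the barrier in electronic energy, 17.0 kcal/mol, lay 0.5 kcal/mol too low. The end lies 5.2 kcal/mol below the start in electronic energy, and in free energy at 298 K the end lies at -4.5 kcal/mol against the start. I also note 22.7 kcal/mol in electronic energy for the reverse step. The guess for the end minus the start in electronic energy, -2.0 kcal/mol, lay 3.2 kcal/mol too high.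

I follow the atoms next. C5 and C9 trade places: C5 is on the side of O1 in the form it leaves, C9 in the form it reaches. The dihedral angle O1-C8-N6-C5 goes from about -5° through 65° at the saddle to about -175°. The torsion O1-C8-N6-C9 moves from about -170° through -62° at the saddle point to about -5°. At the transition state C5 and C9 straddle the carbonyl plane and lean toward O1. C8-N6 is 1.44 Å at the transition state, against 1.36 Å in the form it leaves and 1.35 Å in the form it reaches. For the axis at the transition state the forecast stood at 1.45 Å, 0.01 Å too long. The total of the bond angles around N6 moves from 359° through about 340° in the transition state to 359°. C8-O1 is 1.21 Å in the form it leaves, 1.20 Å at the saddle and 1.23 Å in the form it reaches. In the form it leaves C8-C7 is 1.53 Å, at the transition state 1.51 Å, in the form it reaches 1.53 Å. H3···O1 passes from 5.7 Å through 3.3 Å in the transition state to 1.9 Å. C9-C4 turns as well on the way: the dihedral angle N6-C9-C4-O2 passes from about 25° in the form it leaves to 77° in the transition state and to about 115° in the form it reaches. Only one of the two paths over the top was computed. I keep that limit in mind. OrbMol v2 imitates ωB97M-V with def2-TZVPD.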